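Which bonds change when this ring comes apart, and how high is the barrier?

Good question, and the drawing takes us a long way, so let us begin with the groups that sit on the ring: `O=C(C(F)(F)F)[C@@H:9]1[CH2:4][C:8](=O)[O:1]1>>O=[C:8]=[O:1].O=C(C(F)(F)F)[CH:9]=[CH2:4]`. The step drawn here, read from left to right, is a loss of carbon dioxide from a beta-lactone ([2+2] cycloreversion to an alkene).

The reactant `O=[C:8]1[CH2:4][C@@H:9](C(=O)C(F)(F)F)[O:1]1` holds a four-membered ring of three carbons and one oxygen, with C9, C4, C8 and O1 as its members. Going round it, O1 is bonded to C9 and to C8. C9 carries one hydrogen and, outside the ring, a trifluoroacetyl group: a ketone carbonyl whose carbon also bears the trifluoromethyl group. C9 is also the one stereocentre in the drawing. C4 is a methylene carbon with two hydrogens, and it stands between C9 and C8. C8 is the carbonyl carbon of the lactone: it has a double bond to an oxygen outside the ring and single bonds to C4 and O1.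

Two ring bonds break, C4-C8 and C9-O1. They lie on opposite sides of the ring and share no atom. The other two ring bonds stay, and each gains an order: C4-C9 rises to a double bond, and O1-C8 rises to a double bond. The ring is gone. C8 now bears two double bonds to oxygen in `O=C=O`, a separate molecule. In `[CH2:4]=[CH:9]C(=O)C(F)(F)F`, C4 is a methylene end, and C9 bears one hydrogen and the trifluoroacetyl group, whose own bonds are the same on both sides of the arrow.

Electronic energies in the gas phase, barriers from the reactant at its lowest located minimum; both levels on geometries from B3LYP-D3(BJ)/def2-SVP. From B3LYP/def2-SVP to B3LYP-D3(BJ)/def2-SVP this step's barrier goes from 40.0 kcal/mol to 39.3 kcal/mol: by -0.7 kcal/mol. Among the 166 steps of its class computed alike the median move is -0.8 kcal/mol; between -1.3 kcal/mol and -0.5 kcal/mol lie eight of ten: this step lies inside that span. The barrier at B3LYP/def2-SVP with the class's median added came within 0.5 kcal/mol of the barrier at B3LYP-D3(BJ)/def2-SVP in eight of ten or more of these steps: allow for as much on a next step of the class. For this step the sum is 39.2 kcal/mol and the barrier at B3LYP-D3(BJ)/def2-SVP 39.3 kcal/mol: 0.1 kcal/mol apart, within the allowance.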